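Two bonds have to break in `CC[C:4]1=[C:1](C(=O)OC)[C@:3]2(C)[N:9]=[N:7][C@H:2]1[N:5]=[N:8]2>>CC[c:4]1[cH:2][n:7][n:9][c:3](C)[c:1]1C(=O)OC.[N:5]#[N:8]`: C3-N8 and N5-C2. We read the left side slowly. C3 is a bridgehead carrying the methyl group, and C2 is the other bridgehead, carrying a hydrogen. Three bridges span them: one through C1 and C4, one through N9 and N7, and one through N8 and N5. The ester group stands on C1 and the ethyl group on C4. With C3-N8 and N5-C2 broken, the pair N5 and N8 leaves as dinitrogen, and N8-N5 is its triple bond. The six atoms C4, C2, N7, N9, C3 and C1 make up the ring of the product. Within that ring, C3-N9 and C2-N7 gain double-bond character, and so do C3-C1 and C2-C4.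

As drawn, from left to right, this step is a retro-Diels-Alder loss of dinitrogen from the bicyclic adduct of an azine and an alkyne.

So we have three questions on the board. How high is the barrier on the way to dinitrogen and the ring? What is the energy of the step overall? And how far does each number differ from level to level on one fixed set of structures? The saddle point and the minima on both sides were optimised at B3LYP-D3(BJ)/def2-SVP, and each other level that we take up is a single point on those geometries.

Unless something else is named, barriers are counted from the reactant at its lowest located minimum and given in electronic energy, in the gas phase, at B3LYP-D3(BJ)/def2-SVP. The calculation gives a 1.3 kcal/mol barrier in electronic energy above the reactant at its lowest located minimum at B3LYP-D3(BJ)/def2-SVP in the gas phase. The step as a whole comes out at a -55.9 kcal/mol reaction energy in electronic energy between the separate, relaxed molecules of the two sides at B3LYP-D3(BJ)/def2-SVP in the gas phase.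

Now we change the basis set alone. How high is the barrier with that change? Our single point shows a 0.8 kcal/mol barrier in electronic energy above the reactant at its lowest located minimum at B3LYP-D3(BJ)/def2-TZVP//B3LYP-D3(BJ)/def2-SVP in the gas phase. Over the whole step we read a -60.7 kcal/mol reaction energy in electronic energy between the separate, relaxed molecules of the two sides at B3LYP-D3(BJ)/def2-TZVP//B3LYP-D3(BJ)/def2-SVP in the gas phase. Set against B3LYP-D3(BJ)/def2-SVP, B3LYP-D3(BJ)/def2-TZVP//B3LYP-D3(BJ)/def2-SVP moves the barrier, counted from the reactant at its lowest located minimum, by 0.5 kcal/mol: the two values count as about the same; both barriers are in electronic energy in the gas phase.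

Next we change functional and basis set at once. What do the same structures give then? This single point returns a 2.0 kcal/mol barrier in electronic energy above the reactant at its lowest located minimum at M06-2X/6-31G(d)//B3LYP-D3(BJ)/def2-SVP in the gas phase. For the whole step we have a -56.0 kcal/mol reaction energy in electronic energy between the separate, relaxed molecules of the two sides at M06-2X/6-31G(d)//B3LYP-D3(BJ)/def2-SVP in the gas phase. Set against B3LYP-D3(BJ)/def2-SVP, M06-2X/6-31G(d)//B3LYP-D3(BJ)/def2-SVP moves the barrier, counted from the reactant at its lowest located minimum, by 0.7 kcal/mol: the two values count as about the same; both barriers are in electronic energy in the gas phase.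

Last, we go back to the basis set of the geometry's own level and change the functional alone. What is the barrier now? Here we find a 2.8 kcal/mol barrier in electronic energy above the reactant at its lowest located minimum at ωB97X-D/def2-SVP//B3LYP-D3(BJ)/def2-SVP in the gas phase. The whole step stands at a -56.3 kcal/mol reaction energy in electronic energy between the separate, relaxed molecules of the two sides at ωB97X-D/def2-SVP//B3LYP-D3(BJ)/def2-SVP in the gas phase. Set against B3LYP-D3(BJ)/def2-SVP, ωB97X-D/def2-SVP//B3LYP-D3(BJ)/def2-SVP raises the barrier, counted from the reactant at its lowest located minimum, by 1.5 kcal/mol; both barriers are in electronic energy in the gas phase.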